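The ring of atoms in which the bonds change has five members, and we read them off the reaction on the board: `CC(C)(C)[N:7]=[N+:2]=[N-:6].CO[C:1](C)=[CH2:3]>>CO[C@:1]1(C)[N:6]=[N:2][N:7](C(C)(C)C)[CH2:3]1`. The step drawn here, read from left to right, is a 1,3-dipolar cycloaddition of an azide to an alkene. Let us walk round the ring. N7 carries the tert-butyl group and is bonded to N2, and N2 is bonded to the terminal N6. On the other partner, C3 is the methylene end, and C1 bears a methyl group and a methoxy group. Two bonds form: N7-C3 and N6-C1. C3-C1 drops to a single bond. N7-N2 drops to a single bond as well.

Now we turn to the saddle point between these two ends and ask what we mean by its barrier. How high is it? What happens to that number when we keep the structures and change the level of theory? What happens when we add a continuum solvent? Where does the path end?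

We agree on a convention: unless something else is named, an energy here is an electronic energy at ωB97M-V/def2-TZVP on geometries from B3LYP-D3(BJ)/def2-SVP in the gas phase and a barrier is counted from the separated molecules. For this saddle point we write down a barrier of 28.0 kcal/mol in electronic energy above the separated molecules at ωB97M-V/def2-TZVP//B3LYP-D3(BJ)/def2-SVP in the gas phase.

Now we hold the geometries still and exchange the level. One set of structures, the saddle point and the minima on both sides as optimised at B3LYP-D3(BJ)/def2-SVP, gives a barrier in electronic energy above the separated molecules in the gas phase of 21.4 kcal/mol at B3LYP-D3(BJ)/def2-SVP, 27.5 kcal/mol at B3LYP/6-31G(d), 26.9 kcal/mol at ωB97X-D/6-311+G(d,p) and 28.0 kcal/mol at ωB97M-V/def2-TZVP. Let us set two of these beside the geometry's own level. With B3LYP-D3(BJ)/def2-SVP as the reference, B3LYP/6-31G(d)//B3LYP-D3(BJ)/def2-SVP gives a barrier, counted from the separated molecules, that is 6.1 kcal/mol higher, in electronic energy in the gas phase. We do the same for the next one: with B3LYP-D3(BJ)/def2-SVP as the reference, ωB97X-D/6-311+G(d,p)//B3LYP-D3(BJ)/def2-SVP gives a barrier, counted from the separated molecules, that is 5.5 kcal/mol higher, in electronic energy in the gas phase.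

Last come the continuum solvents, each tried on the same saddle point. Going from the gas phase to a conductor-like polarizable continuum model of acetonitrile at B3LYP-D3(BJ)/def2-SVP, in electronic energy, raises the barrier, counted from the separated molecules, by 1.1 kcal/mol. We change the solvent model and keep the medium. Going from the gas phase to the SMD (solvation model based on density) continuum model of acetonitrile at B3LYP-D3(BJ)/def2-SVP, in electronic energy, moves the barrier, counted from the separated molecules, by 0.1 kcal/mol: the two values count as about the same. Then we change the medium. Going from the gas phase to a conductor-like polarizable continuum model of toluene at B3LYP-D3(BJ)/def2-SVP, in electronic energy, moves the barrier, counted from the separated molecules, by 0.7 kcal/mol: the two values count as about the same. One more model remains on the board. Going from the gas phase to the SMD (solvation model based on density) continuum model of toluene at B3LYP-D3(BJ)/def2-SVP, in electronic energy, moves the barrier, counted from the separated molecules, by 0.5 kcal/mol: the two values count as about the same.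

We come to the end of the path. The drawn product `CO[C@@:1]1(C)[CH2:3][N:7](C(C)(C)C)[N:2]=[N:6]1` holds a five-membered ring, with N6 bonded to C1, the carbon that bears the methoxy group. The step has a reaction energy of -19.7 kcal/mol in electronic energy between the minima at the two ends of the path at B3LYP-D3(BJ)/def2-SVP in the gas phase. The path gives a reaction energy of -25.6 kcal/mol in electronic energy between the minima at the two ends of the path at ωB97M-V/def2-TZVP//B3LYP-D3(BJ)/def2-SVP in the gas phase.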